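A: On seeing `C/[C:7](C[N:9](C)[C:3](N)=O)=[N:4]/O` next to `C[C@@:7]1([N:4](O)[C:3](N)=O)C[N:9]1C`, the forecaster thought of an acyl transfer from one nitrogen to another. The forecaster pictured the oxime nitrogen adding to the carbonyl carbon while the urea nitrogen was let go.

B: And the small ring?

A: The forecaster reasoned that the urea nitrogen, once freed of its carbamoyl group, would become nucleophilic and would close onto the imine carbon in the same motion.

B: Let me read the drawing for myself. N9 carries a methyl group, the carbamoyl carbon C3 and a methylene group that leads to C7. In the product N9, that methylene carbon and C7 make up a three-membered ring, and C3 sits on N4, which keeps its hydroxyl group.

A: Yes. N9-C7 forms, C3-N4 forms, N9-C3 breaks, and C7-N4 drops to a single bond.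

B: How costly did the forecaster think this would be?

A: The forecaster argued that a neutral nitrogen attacking an amide-type carbonyl should be costly when another nitrogen has to leave. It reasoned that the oxime nitrogen would be a weak nucleophile. Three bonds changing at once, with neither acid nor base to help, should push the barrier up further, it thought.

B: And the look of the saddle point?

A: The forecaster expected a product that costs energy to make, so it expected a transition state that looks like that product. The new bond to the carbonyl carbon should then be close to a covalent distance. The old one was expected to be noticeably stretched.

B: Then to the calculation, geometry before energy. Where are the reacting atoms at the saddle point?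

A: They form a ring of four atoms, N9, C7, N4 and C3. For the acyl transfer the optimised structure has C3-N4 measuring 2.13 Å at the transition state, against C3-N4 measuring 1.41 Å at the product end of the path.

B: On that distance, the blind forecast of 1.65 Å for C3-N4 at the transition state is 0.48 Å shorter than the calculated value. What of the bond that has to go?

A: It starts with N9-C3 measuring 1.39 Å at the reactant end of the path, and the saddle point shows N9-C3 measuring 1.59 Å at the transition state.

B: The forecast of 1.95 Å for N9-C3 is 0.36 Å longer than the calculated value. And the ring closure?

A: There the structure has N9-C7 measuring 1.58 Å, while the finished ring has N9-C7 measuring 1.45 Å at the product end of the path.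

B: Lengths are one yardstick. What do the bond orders say?

A: A word on definitions: charges are IAO charges and bond orders are Wiberg bond orders in the IAO basis, at B3LYP-D3(BJ)/def2-SVP. By that yardstick N9-C7 has made 74% of its change in bond order at the transition state, and C3-N4 has made 28% of its change in bond order.

B: And N9-C3?

A: N9-C3 has made 35% of its change in bond order. Over the whole set, the three forming and breaking bonds have made 46% of their change in bond order on average.

B: As for where the saddle point lies, the blind forecast that the transition state would be late does not hold: this is a central transition state. Does the sequence along the path have anything to add?

A: The path has a single stage, and along the path N9-C7 changes before N9-C3. Also, along the path C3-N4 and N9-C3 change together.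

B: Do the charges move along with that?

A: On the oxime nitrogen the analysis has a charge of -0.13 e on N4 at the reactant end of the path and a charge of -0.38 e on N4 at the transition state. On the urea nitrogen it has a charge of -0.21 e on N9 at the reactant end of the path and a charge of -0.08 e on N9 at the transition state.

B: Now the energies. What is the convention?

A: Throughout, the level is M06-2X/def2-TZVP//B3LYP-D3(BJ)/def2-SVP in the gas phase and the energies are given in electronic energy, unless something else is named; a barrier is counted from the minimum at the reactant end of the path. The two ends of the path are separated by a reaction energy in electronic energy between the minima at the two ends of the path at M06-2X/def2-TZVP//B3LYP-D3(BJ)/def2-SVP in the gas phase that comes to 24.8 kcal/mol.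

B: And the height of the saddle point?

A: Two other functionals come before the reference one. One of them yields a 78.1 kcal/mol barrier in electronic energy above the minimum at the reactant end of the path at B3LYP-D3(BJ)/def2-SVP in the gas phase. The other yields a 75.9 kcal/mol barrier in electronic energy above the minimum at the reactant end of the path at ωB97M-V/def2-TZVP//B3LYP-D3(BJ)/def2-SVP in the gas phase. At the reference level the climb comes out as a 76.5 kcal/mol barrier in electronic energy above the minimum at the reactant end of the path at M06-2X/def2-TZVP//B3LYP-D3(BJ)/def2-SVP in the gas phase.

B: For the height, the blind forecast of 42.0 kcal/mol for the barrier in electronic energy above the minimum at the reactant end of the path at M06-2X/def2-TZVP//B3LYP-D3(BJ)/def2-SVP in the gas phase lies 34.5 kcal/mol under the calculated value.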